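What a forecaster had to work with in this case is easily stated: the structures of both sides, the bonds that change, the level and the medium, with no energy, no distance and no bond order from the calculation. The reaction as drawn is `C[C:5]1=[CH:10][C@H:4]2[C:7](c3ccccc3)=[CH:9][C@@H:8]1[C:1](=O)[O:11]2>>O=[C:1]=[O:11].C[c:5]1[cH:8][cH:9][c:7](-c2ccccc2)[cH:4][cH:10]1`. As drawn, from left to right, this step is a retro-Diels-Alder loss of carbon dioxide from the bicyclic adduct of a 2-pyrone and an alkyne.

Read from the drawing, the reactant holds a six-membered carbocycle that carries a methyl group and a phenyl group and contains two double bonds. C5 bears the methyl group, C7 bears the phenyl group, and the double bonds are C5-C10 and C7-C9. An ester bridge, made of the carbonyl carbon C1 and the oxygen O11, spans C8 and C4. These two bridgehead carbons each have two neighbours in the ring: C8 is bonded to C5 and C9, and C4 is bonded to C10 and C7. Two bonds break, C8-C1 and C4-O11, and the bridge departs as carbon dioxide while the six ring carbons remain as a benzene ring.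

The forecaster reasoned that the new benzene ring and the stable carbon dioxide would make the step strongly downhill. An early saddle point should come with so strong a pull, and both breaking bonds should be stretched yet still clearly interacting there. The forecaster judged the carbon-oxygen bond to be the weaker and the more polar of the two. It expected C4-O11 to stand longer than C8-C1 at the transition state. The forecaster also reasoned that breaking two bonds in a single event would cost energy despite the pull.

The account of the calculation starts at the saddle point itself, which has a single imaginary frequency of 553i cm-1. C8-C1 makes up 43% of the stretching of the two breaking bonds in the imaginary mode, and C4-O11 makes up 57% of the stretching of the two breaking bonds in the imaginary mode.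

Distances come next, one bond at a time. For the carbon-carbon bond, the optimised structures have a C8-C1 distance of 1.55 Å at the reactant end of the path and a C8-C1 distance of 1.74 Å at the transition state. The forecast of 2.05 Å for C8-C1 was 0.31 Å too long. The carbon-oxygen bond shows a C4-O11 distance of 1.46 Å at the reactant end of the path and a C4-O11 distance of 1.94 Å at the transition state. The forecast of 2.15 Å for C4-O11 was 0.21 Å too long.

How far along are the two bonds at this point? Here by bond order is meant the Wiberg bond order in the IAO basis, by charge the IAO charge, at B3LYP-D3(BJ)/def2-SVP. The computed structure has C8-C1 with a bond order of 0.66 at the transition state and C4-O11 with a bond order of 0.44. The departing bridge has O11-C1 with a bond order of 1.40. In the ring, the drawn double bonds stand as C9-C7 with a bond order of 1.64 and C5-C10 with a bond order of 1.65. Three of the ring's other bonds appear as C8-C9 with a bond order of 1.10, C8-C5 with a bond order of 1.08 and C4-C10 with a bond order of 1.19. C8-C1 stands at 27% of its change in bond order, and C4-O11 stands at 50% of its change in bond order. The two breaking bonds have made 39% of their change in bond order on average. The blind forecast that the transition state would be early holds: the saddle point is early. On the course of the reaction, the path runs in one stage.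

The height of the step remains, and it needs a convention. Unless something else is named, an energy here is an electronic energy at ωB97X-D/def2-TZVP on geometries from B3LYP-D3(BJ)/def2-SVP in the gas phase, and a barrier is counted from the reactant at its lowest located minimum. The overall balance of the step is a reaction energy of -45.8 kcal/mol in electronic energy between the separate, relaxed molecules of the two sides at ωB97X-D/def2-TZVP//B3LYP-D3(BJ)/def2-SVP in the gas phase. The calculation also tests the surrounding medium. Going from the gas phase to a conductor-like polarizable continuum model of acetonitrile at B3LYP-D3(BJ)/def2-SVP, in electronic energy, lowers the barrier, counted from the reactant at its lowest located minimum, by 1.1 kcal/mol. For a second medium, going from the gas phase to a conductor-like polarizable continuum model of toluene at B3LYP-D3(BJ)/def2-SVP, in electronic energy, moves the barrier, counted from the reactant at its lowest located minimum, by 0.6 kcal/mol, which counts as about the same. Across the methods examined, the barrier in electronic energy above the reactant at its lowest located minimum in the gas phase, always with the saddle point and the minima on both sides as optimised at B3LYP-D3(BJ)/def2-SVP, comes to 14.9 kcal/mol at B3LYP-D3(BJ)/def2-SVP, 20.9 kcal/mol at M06-2X/6-31G(d), 18.6 kcal/mol at PBE0-D3(BJ)/def2-SVP, 17.8 kcal/mol at ωB97X-D/6-311+G(d,p) and 18.1 kcal/mol at ωB97X-D/def2-TZVP. The blind forecast of 26.0 kcal/mol for the barrier in electronic energy above the reactant at its lowest located minimum at ωB97X-D/def2-TZVP//B3LYP-D3(BJ)/def2-SVP in the gas phase was 7.9 kcal/mol too high.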